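`C[C:1]#[N+:10][C-:4](c1ccco1)[CH:6]=[C:8](C)[CH3:3]>>C/[CH:1]=[N:10]/[C:4](c1ccco1)=[CH:6]\[C:8](C)=[CH2:3]`

`C[C:1]#[N+:10][C-:4](c1ccccc1)[CH:6]=[C:8](C)[CH3:3]>>C/[CH:1]=[N:10]/[C:4](c1ccccc1)=[CH:6]\[C:8](C)=[CH2:3]`

One class holds both reactions shown: taken from left to right as drawn, either one is a [1,6] shift of hydrogen from a methyl group, cis to the dipole on the far carbon of the vinyl group, to the nitrile carbon of a C-vinyl nitrile ylide, giving a 2-azatriene.

Both the 2-furyl member and the phenyl member share one reacting skeleton. The left-hand side of each is a nitrile ylide: C1 is triple-bonded to N10, which bears a formal positive charge, and N10 is singly bonded to C4, which bears a formal negative charge. C4 is joined to C6, and C6 is double-bonded to C8, which carries two methyl groups; the carbon of one of these is C3, and H3 is one of its hydrogens. The right-hand side of each is an uncharged open chain with three double bonds. It has the H3-C1 bond, which the left-hand side lacks, and the H3-C3 bond is gone. C3-C8 rises to a double bond, C6-C4 rises to a double bond, and C8-C6 drops to a single bond. C1 and N10 are double-bonded on the right-hand side.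

The one group that changes is the substituent on C4: a 2-furyl group in the 2-furyl member and a phenyl group in the phenyl member. On both sides it stands on C4, an atom of the C6-C4 bond, two bonds from C1 and three bonds from C3.

Neither the kind of energy nor the level changes: each number is an electronic reaction energy at B3LYP-D3(BJ)/def2-SVP; reactants and products keep their gas-phase structures, and the solvent model is applied to these in a single-point calculation; right-hand side less left-hand side, taken between the reactant and the product, each at its lowest located minimum: that is either member's reaction energy; which member has the lower, that is the more negative, reaction energy is said only for differences above 1.0 kcal/mol. The 2-furyl member's reaction energy in the gas phase amounts to -20.5 kcal/mol, the phenyl member's to -18.6 kcal/mol: a difference of 1.9 kcal/mol, and the 2-furyl member lies lower. In a conductor-like polarizable continuum model of toluene, -20.6 kcal/mol is computed as the reaction energy of the 2-furyl member, -18.4 kcal/mol as that of the phenyl member: a difference of 2.2 kcal/mol, and the 2-furyl member lies lower. Run the phenyl member's reaction forwards and the 2-furyl member's backwards, on paper: the energy of that exchange is the phenyl member's reaction energy less the 2-furyl member's. The 2-furyl member's reaction energy shifts by -0.1 kcal/mol between the gas phase and the conductor-like model of toluene; the phenyl member's shifts by +0.2 kcal/mol; that takes the difference from +1.9 kcal/mol to +2.2 kcal/mol: a change of 0.3 kcal/mol. In this class, where 123 pairs of 113 reactions are counted, the median sizes are 0.2 kcal/mol for the shift of a reaction energy and 0.2 kcal/mol for the change of a difference; in eight pairs out of ten the change stays at 0.3 kcal/mol or less; 88 pairs can be ranked in the gas phase, and in the conductor-like model of toluene the ranking is unchanged in 82, reversed in none and lost, as too close, in 6; this pair is one of the pairs counted for the class. If a further pair from the class is to be judged, carry the difference in the gas phase over unchanged; eight times out of ten the difference in the conductor-like model of toluene lies within 0.3 kcal/mol of that; in 82 of the 88 ranked pairs the lower member stays the same; single reaction energies are shifted no more than differences in this class: 0.2 kcal/mol against 0.2 kcal/mol in the median; the 0.3 kcal/mol reflects how the differences scatter, not how accurate the continuum model is. Carried over unchanged, this pair's difference would be off by 0.3 kcal/mol, within the 0.3 kcal/mol allowed; in the gas phase as in the conductor-like model of toluene, the lower reaction energy belongs to the 2-furyl member.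

How often such an estimate holds was counted on some computed cases of the class; for further cases it may hold less often.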